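Any synthetic chemist begins with the drawing: `Cc1c(N2CC[C@H](N)C2)c(F)cn2c(=O)c(C(=O)O)c[c:5]([CH:2]=[CH2:4])c12.C[N:7](C)[CH2:1]>>Cc1c(N2CC[C@H](N)C2)c(F)cn2c(=O)c(C(=O)O)c[c:5]([CH:2][CH2:4][CH2:1][N:7](C)C)c12`. C5 is a carbon of the fused ring core and carries the vinyl group, made up of C2 and C4. C4 is the bare methylene terminus, and C2 is the carbon attached to the ring. One neighbour of C5 is a ring CH, and the next ring carbon beyond it bears the carboxylic acid group. The other neighbour of C5 is a ring-fusion carbon. On the partner, C1 is a methylene carbon bonded to N7, and N7 bears two methyl groups. In kind, the step is an addition of a carbon radical to the methylene carbon of a vinyl arene. C4-C1 forms, C4-C2 turns into a single bond, and the product carries its radical centre on C2.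

How high is the barrier for this step? And which number deserves that name?

Before any figure, a word on the setting: barriers start from the isolated molecules, as gas-phase electronic energy, except where stated. A neural network potential named OrbMol v2 gave the energies and structures. For the new C4-C1 bond, the calculation gives a barrier of 3.4 kcal/mol above the isolated molecules, in electronic energy. The path started from one initial conformer.

What happens when the kind of energy changes? The treatment of low modes after Grimme places the entropy of each vibration between that of a harmonic oscillator and that of a free rotor, the softer vibrations lying nearer the rotor, while zero-point energy and enthalpy stay harmonic. With that treatment, the same saddle point carries a barrier of 18.2 kcal/mol above the isolated molecules, in free energy (Grimme's treatment of low modes, 1 atm and 298 K). Put side by side, on the scale of free energy, the barrier counted from the isolated molecules stands 14.8 kcal/mol higher than in electronic energy.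

From where is the barrier counted when two partners meet? The second count comes out at a barrier of 8.2 kcal/mol above the partners' complex, in electronic energy. The electronic barrier is 4.8 kcal/mol higher from the complex of both partners than from the separate molecules. The free-energy version of that count comes out at a barrier of 10.8 kcal/mol above the complex of the two partners, in free energy.

Where does the step lead? This step has a reaction energy of -19.8 kcal/mol between the path's two minima (from the complex, not from the separate molecules), in electronic energy. The potential aims to copy ωB97M-V in def2-TZVPD. The energy of the separated reactants was raised by four tenths of a kcal/mol, a shift fitted to DFT on related steps.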